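`CO[CH:6]=[C:7]=O.BrC=[C:4]=[O:1]`

The drawing puts a methoxy group on C6 and a bromine on the carbon next to C4: `CO[CH:6]=[C:7]=O.BrC=[C:4]=[O:1]>>CO[C@H:6]1[C:7](=O)[O:1]/[C:4]1=C/Br`. The step drawn here, read from left to right, is a [2+2] cycloaddition of two ketenes to a 4-alkylidene beta-lactone (the diketene type). On the left stand two separate ketenes. One, `CO[CH:6]=[C:7]=O`, is methoxyketene, with C6 as its substituted end and C7 as its central carbon. The other, `[O:1]=[C:4]=CBr`, is bromoketene, with C4 as its central carbon and O1 as its oxygen. On the right stands one molecule, `CO[C@H:6]1[C:7](=O)[O:1]/[C:4]1=C/Br`, with a four-membered ring of C6, C7, O1 and C4. Two new bonds close that ring: C6-C4 between carbons of the two ketenes, and C7-O1 from the central carbon of methoxyketene to the oxygen of bromoketene. Nothing breaks outright as drawn: C6-C7 drops to a single bond, and C4-O1 drops to a single bond. C6 is a stereocentre on the product side, and the double bond outside the ring at C4 is drawn with a fixed geometry. Throughout this class two molecules become one; everything here is at B3LYP-D3(BJ)/def2-SVP in the gas phase, the geometries and harmonic frequencies too; a reaction energy here is the product side's energy less the reactant side's, taken between the separate, relaxed molecules of the two sides. A correction of +4.4 kcal/mol leads from this step's reaction energy of -41.0 kcal/mol in electronic energy to -36.6 kcal/mol with zero-point energy. Zero-point energy is what vibrations hold even at absolute zero; one molecule made from two has more vibrations than the two had together. Class aside, over 22,029 computed steps in which two molecules become one, none larger than 28 non-hydrogen atoms, +4.5 kcal/mol is the median correction, and from +3.4 kcal/mol to +5.6 kcal/mol lie four in five; where no class is known, add 4.5 kcal/mol to the electronic reaction energy and keep a margin of 1.1 kcal/mol. That margin comes from the classes counted, most of them cycloadditions, and holds less often outside them. The 134 steps counted for this class have their median correction at +4.1 kcal/mol, and four in five of the corrections lie between +3.8 kcal/mol and +4.7 kcal/mol; the step told here stands inside that range. For a further step of the class: add 4.1 kcal/mol to its electronic reaction energy to obtain the one with zero-point energy; margin 0.6 kcal/mol, as far as that range reaches from the median; both margins are on the correction between the two kinds of energy, neither on the level's own error. The coarser rule, worked on this step, gives -36.5 kcal/mol where the calculation has -36.6 kcal/mol: 0.1 kcal/mol apart, inside the coarser rule's margin of 1.1 kcal/mol. The class's rule, worked likewise: -41.0 kcal/mol plus 4.1 kcal/mol gives -36.9 kcal/mol, 0.3 kcal/mol from the computed -36.6 kcal/mol, inside the class's margin of 0.6 kcal/mol; of the two the rule by the count of molecules lands nearer.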